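Which groups sit on the reacting atoms in `CC/[N:1]=[CH:3]/[O:9][c:4]1ccccc1>>CC[N:1]([CH:3]=[O:9])[c:4]1ccccc1`?

The step drawn here, read from left to right, is a Chapman rearrangement.

The reactant, `CC/[N:1]=[CH:3]/[O:9][c:4]1ccccc1`, is an imidate with a chain of four reacting atoms: N1, C3, O9 and C4. An ethyl group sits on N1, bound through its methylene end, and a double bond joins N1 to C3. C3 bears one hydrogen and a single bond to O9. O9 carries no hydrogen; its two neighbours are C3 and C4. No atom on either side of the arrow bears a formal charge.

What is C4? It is the carbon of a phenyl group that holds the oxygen. The ring has six carbon atoms, and five of them bear a hydrogen each. It carries no other substituent. Next to C4 stand two ring carbons, each with its hydrogen.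

Which bonds change? C4-N1 forms: this new bond ties the phenyl group to nitrogen. C4-O9 breaks in the same step, and the ring no longer bears oxygen. O9-C3 rises to a double bond, and C3-N1 drops to a single bond.

What stands on the right of the arrow? The product, `CC[N:1]([CH:3]=[O:9])[c:4]1ccccc1`, is a formamide and an isomer of the reactant, with a carbonyl group at C3 and a nitrogen, N1, that bears the ethyl group, the phenyl group and C3. The hydrogen on C3 and the ethyl group take no part in the bond changes, and no ring forms or opens in the drawn structures.

Both barriers count from the reactant at its lowest located minimum, at B3LYP-D3(BJ)/def2-SVP in the gas phase, with geometries and harmonic frequencies of that level; in this class one molecule passes through the saddle point. Vibrations keep half a quantum each even at absolute zero: the zero-point energy; its change on the way to the saddle point goes into the barrier. The barrier goes from 45.3 kcal/mol in electronic energy to 43.3 kcal/mol with zero-point energy: by -2.0 kcal/mol. 127 reactions of the class are counted: their median correction is -1.7 kcal/mol, and four of five run from -1.9 kcal/mol to -1.4 kcal/mol. What to try on a further reaction of the class: take off 1.7 kcal/mol, allow a margin of 0.3 kcal/mol; at least four cases in five stayed inside that. For this reaction the median correction gives 43.6 kcal/mol, the computed barrier 43.3 kcal/mol: a gap of 0.3 kcal/mol, inside the margin.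

How often such an estimate holds was counted on some computed cases of the class; for further cases it may hold less often.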